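Two bonds have to be broken in `C[C@@H:4]1[CH:8]=[C:3](OC(F)(F)F)[CH2:1][N:6]=[N:2]1>>C/[CH:4]=[CH:8]/[C:3](OC(F)(F)F)=[CH2:1].[N:6]#[N:2]`, and none has to be made between atoms that were apart: C4-N2 and C1-N6 break, and the two nitrogens leave the ring as one molecule. The reactant is a six-membered ring of four carbons and two nitrogens. Going round it, the atoms run C4, C8, C3, C1, N6, N2. N6 and N2 stand side by side, joined by a double bond. C4 is a stereogenic carbon that bears a methyl group and one hydrogen. C1 is a methylene carbon. A carbon-carbon double bond joins C8, which bears one hydrogen, to C3, which bears the trifluoromethoxy group through its oxygen. The products are dinitrogen and an open-chain diene. N6-N2 rises to a triple bond in the dinitrogen. In the diene, C4-C8 rises to a double bond, drawn in the (E) form, and C4 is a stereogenic centre no longer. C3-C1 rises to a double bond, with C1 as a methylene end, and C8-C3 drops to a single bond. We have computed 42 reactions of this reaction's class ourselves and counted them into a card (the numbers of one class's reactions, counted together); as drawn, each of them is a retro-Diels-Alder loss of dinitrogen from a 3,6-dihydropyridazine to a diene; without exception they start from a 3,6-dihydropyridazine with groups beside nitrogen and on the double bond; where a reaction has more than one path, the card counts the one that forms the new stereogenic double bond in the (E) form. A barrier counts from the minimum at the reactant end of the path; all energies are electronic, at ωB97M-V/def2-TZVP//B3LYP-D3(BJ)/def2-SVP in the gas phase. 12.5 kcal/mol is the card's median barrier, and 9.9 kcal/mol to 16.7 kcal/mol holds eight of ten of its barriers. As an estimate for a member left out, the median of the others has a mean absolute error of 2.3 kcal/mol; for 45% of the members it lies within two kcal/mol. Without this reaction in the count the card's median, its estimate, is 12.6 kcal/mol. 11.0 kcal/mol is the barrier from this reaction's own calculation. Held against the range that eight in ten of the card's barriers fill, this barrier lies inside it. Estimate and calculation lie 1.6 kcal/mol apart, the estimate too high; on the mean the card errs by 2.3 kcal/mol, so this miss is the smaller. For the two breaking bonds the card keeps two counts: one of the shorter and one of the longer in each reaction; at the saddle point, for the shorter breaking bond (C1-N6 here) the card's middle eight tenths run from 1.66 Å to 1.85 Å, the card's estimate is 1.76 Å, the calculated length 1.81 Å; for the longer breaking bond (C4-N2 here) the card's middle eight tenths run from 1.85 Å to 1.96 Å, the card's estimate is 1.89 Å, the calculated length 1.83 Å.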